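I start with the groups on the reacting atoms. In `[CH2:4]=[N+:5]([O-:9])CC(=O)OC`, C4 is a plain methylene end, double-bonded to N5. N5 carries a formal positive charge and O9 a formal negative one. N5 also bears a side chain: one methylene, then a methyl ester group. In `[CH2:2]=[CH:6]OC`, C6 bears a methoxy group and C2 is a plain methylene end.

I write out the whole step: `COC(=O)C[N+:5](=[CH2:4])[O-:9].CO[CH:6]=[CH2:2]>>COC(=O)C[N:5]1[CH2:4][CH2:2][C@@H:6](OC)[O:9]1`.

C4-C2 forms. O9-C6 forms. C4-N5 drops to a single bond, and so does C2-C6. The product ring has five atoms: N5, C4, C2, C6 and O9. C6 now bears two oxygens, the ring oxygen and the methoxy oxygen.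

The step drawn here, read from left to right, is a 1,3-dipolar cycloaddition of a nitrone to an alkene.

What height should I look for? The forecaster reasoned that the open methylene end at C4 would keep the dipole reactive. It reasoned that the distant ester group would slightly lower the dipole's orbitals. The forecaster judged that this would help the match with the alkene. For the energy of the whole step, the forecaster reasoned that two new sigma bonds would replace two pi bonds. It expected a strongly exothermic step.

Now I need the calculation. The level is ωB97M-V/def2-TZVP//B3LYP-D3(BJ)/def2-SVP in the gas phase, the energies are given in electronic energy and a barrier is counted from the separated molecules, unless something else is named.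

The exo saddle point gives a 9.9 kcal/mol barrier above the separated molecules, in electronic energy at ωB97M-V/def2-TZVP//B3LYP-D3(BJ)/def2-SVP in the gas phase.

The blind forecast of 14.0 kcal/mol for the barrier in electronic energy above the separated molecules at ωB97M-V/def2-TZVP//B3LYP-D3(BJ)/def2-SVP in the gas phase lies 4.1 kcal/mol over the calculated value.

I move on to the kind of energy. With zero-point energy I have an 11.2 kcal/mol barrier above the separated molecules, in electronic energy with zero-point energy at ωB97M-V/def2-TZVP//B3LYP-D3(BJ)/def2-SVP in the gas phase.

Enthalpy is the next kind, and it gives a 10.6 kcal/mol barrier above the separated molecules, in enthalpy at ωB97M-V/def2-TZVP//B3LYP-D3(BJ)/def2-SVP in the gas phase.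

The free energy of activation is the free-energy gap between the saddle point and the separated reactants in their standard state, the quantity that enters a rate.

The harmonic treatment gives a 23.9 kcal/mol barrier above the separated molecules, in free energy (harmonic, 1 atm) at ωB97M-V/def2-TZVP//B3LYP-D3(BJ)/def2-SVP in the gas phase.

Treating the low modes after Grimme, I get a 24.4 kcal/mol barrier above the separated molecules, in free energy (low modes after Grimme, 1 atm) at ωB97M-V/def2-TZVP//B3LYP-D3(BJ)/def2-SVP in the gas phase.

Now the standard state changes, and the harmonic route gives a 22.0 kcal/mol barrier above the separated molecules, in free energy (harmonic, 1 M) at ωB97M-V/def2-TZVP//B3LYP-D3(BJ)/def2-SVP in the gas phase.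

With both changes I land on a 22.5 kcal/mol barrier above the separated molecules, in free energy (low modes after Grimme, 1 M) at ωB97M-V/def2-TZVP//B3LYP-D3(BJ)/def2-SVP in the gas phase.

Next I keep the geometries and change the method. Side by side, the barrier in electronic energy above the separated molecules in the gas phase, always with the saddle point and the minima on both sides as optimised at B3LYP-D3(BJ)/def2-SVP, comes to 4.0 kcal/mol at B3LYP-D3(BJ)/def2-SVP, 11.3 kcal/mol at B3LYP/6-31G(d), 8.5 kcal/mol at B3LYP-D3(BJ)/def2-TZVP, 3.7 kcal/mol at PBE0-D3(BJ)/def2-SVP and 9.9 kcal/mol at ωB97M-V/def2-TZVP.

I take each against the geometry's own level. For the small basis without dispersion correction, from B3LYP-D3(BJ)/def2-SVP to B3LYP/6-31G(d)//B3LYP-D3(BJ)/def2-SVP the barrier, counted from the separated molecules, rises by 7.3 kcal/mol; both barriers are in electronic energy in the gas phase.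

Enlarging the basis, from B3LYP-D3(BJ)/def2-SVP to B3LYP-D3(BJ)/def2-TZVP//B3LYP-D3(BJ)/def2-SVP the barrier, counted from the separated molecules, rises by 4.5 kcal/mol; both barriers are in electronic energy in the gas phase.

Changing the functional, from B3LYP-D3(BJ)/def2-SVP to PBE0-D3(BJ)/def2-SVP//B3LYP-D3(BJ)/def2-SVP the barrier, counted from the separated molecules, moves by 0.3 kcal/mol: the two values count as about the same; both barriers are in electronic energy in the gas phase.

Where does the step lead? The path ends with a reaction energy of -39.0 kcal/mol between the minima at the two ends of the path, in electronic energy at ωB97M-V/def2-TZVP//B3LYP-D3(BJ)/def2-SVP in the gas phase.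

The geometry's own level has a reaction energy of -32.7 kcal/mol between the minima at the two ends of the path, in electronic energy at B3LYP-D3(BJ)/def2-SVP in the gas phase.

The step carries a reaction energy of -41.6 kcal/mol between the separate, relaxed molecules of the two sides, in electronic energy at ωB97M-V/def2-TZVP//B3LYP-D3(BJ)/def2-SVP in the gas phase.

For the energy of the whole step, the blind forecast of -28.0 kcal/mol for the reaction energy in electronic energy between the separate, relaxed molecules of the two sides at ωB97M-V/def2-TZVP//B3LYP-D3(BJ)/def2-SVP in the gas phase lies 13.6 kcal/mol over the calculated value.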